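I start with the drawing, `C=CC[N:4]=[N+:5]=[N-:8].COC(OC)[C:2]#[CH:9]>>C=CC[n:4]1[n:5][n:8][cH:9][c:2]1C(OC)OC`, and with what sits on each reacting atom. N4 carries the allyl chain, and its vinyl end stays untouched in the product. N8 is the terminal nitrogen of the azide and bears no substituent. C9 is the alkyne end and carries one hydrogen. C2 carries the carbon with the two methoxy groups. Two bonds form: N4-C2 and N8-C9. The product holds a five-membered ring. As drawn, from left to right, this step is a 1,3-dipolar cycloaddition of an azide to an alkyne.

How high is the barrier of this step? Which kind of energy do I quote, and from which zero do I count? I fix my convention now: the level is ωB97M-V/def2-TZVP//B3LYP-D3(BJ)/def2-SVP in the gas phase, the energies are given in electronic energy and a barrier is counted from the separated molecules, unless something else is named.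

I begin with the bare number, a 14.8 kcal/mol barrier at ωB97M-V/def2-TZVP//B3LYP-D3(BJ)/def2-SVP in the gas phase, in electronic energy, above the separated molecules. Now I put in zero-point energy. The step carries a 15.6 kcal/mol barrier at ωB97M-V/def2-TZVP//B3LYP-D3(BJ)/def2-SVP in the gas phase, in electronic energy with zero-point energy, above the separated molecules. Enthalpy is my next stop. There I write down a 15.1 kcal/mol barrier at ωB97M-V/def2-TZVP//B3LYP-D3(BJ)/def2-SVP in the gas phase, in enthalpy, above the separated molecules. Then I go to free energy. The calculation has a 28.7 kcal/mol barrier at ωB97M-V/def2-TZVP//B3LYP-D3(BJ)/def2-SVP in the gas phase, in free energy (harmonic, 1 atm), above the separated molecules.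

I change the low modes next. In the treatment after Grimme, the entropy of each vibration lies between that of a harmonic oscillator and that of a free rotor, nearer the rotor the softer the vibration, while zero-point energy and enthalpy stay harmonic. That treatment gives a 29.4 kcal/mol barrier at ωB97M-V/def2-TZVP//B3LYP-D3(BJ)/def2-SVP in the gas phase, in free energy (low modes after Grimme, 1 atm), above the separated molecules.

The standard state is my last change of kind. I note a 26.8 kcal/mol barrier at ωB97M-V/def2-TZVP//B3LYP-D3(BJ)/def2-SVP in the gas phase, in free energy (harmonic, 1 M), above the separated molecules. With the Grimme treatment, I note a 27.5 kcal/mol barrier at ωB97M-V/def2-TZVP//B3LYP-D3(BJ)/def2-SVP in the gas phase, in free energy (low modes after Grimme, 1 M), above the separated molecules.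

Now I move the zero. The two partners also form a complex, and I can count from that minimum. The step then has a 19.0 kcal/mol barrier at ωB97M-V/def2-TZVP//B3LYP-D3(BJ)/def2-SVP in the gas phase, in electronic energy, above the complex of the two partners. Its free-energy counterpart is a 20.9 kcal/mol barrier at ωB97M-V/def2-TZVP//B3LYP-D3(BJ)/def2-SVP in the gas phase, in free energy (harmonic, 1 M), above the complex of the two partners.

How far apart do the two zeros lie? I take that question to the geometry level. Counted from the complex of the two partners the barrier in electronic energy at B3LYP-D3(BJ)/def2-SVP in the gas phase is 7.2 kcal/mol higher than counted from the separated molecules. The depth of the complex is no sharp number here: in a double-zeta basis close partners borrow each other's basis functions, and that lowers both the complex and the transition state by a few kcal/mol against the separated molecules.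

I finish with where the step leads. The step has a reaction energy of -73.9 kcal/mol at B3LYP-D3(BJ)/def2-SVP in the gas phase, in electronic energy, between the minima at the two ends of the path. It also has a reaction energy of -75.4 kcal/mol at ωB97M-V/def2-TZVP//B3LYP-D3(BJ)/def2-SVP in the gas phase, in electronic energy, between the minima at the two ends of the path.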